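Let us start at the board with what is drawn: `O=c1o[cH:2][cH:9][cH:1][cH:8]1.C1CC1[CH:6]=[CH2:4]>>O=C1O[C@H:2]2[CH:9]=[CH:1][C@@H:8]1[CH2:4][C@H:6]2C1CC1`. In the pyrone `O=c1o[cH:2][cH:9][cH:1][cH:8]1`, C2 sits next to the ring oxygen and C8 next to the carbonyl carbon. The alkene `C1CC1[CH:6]=[CH2:4]` carries its cyclopropyl group on C6, and C4 is a plain methylene end. For the second member we swap in `Clc1cccc([CH:6]=[CH2:4])c1`, where the 3-chlorophenyl group stands on that same C6. The one change therefore sits directly on an atom that gains a bond. Following the drawing, C8-C4 and C2-C6 form, C4-C6, C1-C8 and C2-C9 drop to single bonds, and C1-C9 gains double-bond character.

Here we turn to a blind forecast. The forecaster reasoned that the group on C6 would buffer an electron deficiency developing at that carbon. The 3-chlorophenyl ring should spread that deficiency over its ring carbons. Its meta chlorine should weaken this donation only slightly. The cyclopropyl group should help too through its bent ring bonds, but the forecaster judged that help weaker. The forecaster thought the aryl alkene would also be stabilized in its ground state, which would eat into the advantage. The forecaster concluded that the 3-chlorophenyl member would have the lower barrier, and it guessed a definite gap.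

Barriers are counted from the separated molecules; unless something else is named they are given in electronic energy, in the gas phase, at ωB97M-V/def2-TZVP//B3LYP-D3(BJ)/def2-SVP. The blind forecast that the 3-chlorophenyl member would have the lower barrier holds: the barrier in electronic energy above the separated molecules at ωB97M-V/def2-TZVP//B3LYP-D3(BJ)/def2-SVP in the gas phase for the 3-chlorophenyl member, 19.4 kcal/mol, is lower than that for the cyclopropyl member, 21.5 kcal/mol. On the size of the gap, the blind forecast of 2.0 kcal/mol for the gap by which the 3-chlorophenyl member would lie below the other, both barriers taken in electronic energy above the separated molecules at ωB97M-V/def2-TZVP//B3LYP-D3(BJ)/def2-SVP in the gas phase, came out 0.1 kcal/mol too small, which counts as a hit. In the calculation, the barrier in electronic energy above the separated molecules at ωB97M-V/def2-TZVP//B3LYP-D3(BJ)/def2-SVP in the gas phase of the 3-chlorophenyl member lies 2.1 kcal/mol below that of the cyclopropyl member.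

Now we look at the two transition states. The changed group stands on C6. The bond to ask about is C2-C6. C2-C6 at the transition state of the 3-chlorophenyl member, 2.25 Å, is longer than that bond at the transition state of the cyclopropyl member, 2.20 Å.

We move along the alkene to its methylene end. C8-C4 at the transition state of the 3-chlorophenyl member, 2.13 Å, is shorter than that bond at the transition state of the cyclopropyl member, 2.21 Å.

Next we set the two lengths of each member side by side. C8-C4 at the transition state of the cyclopropyl member, 2.21 Å, and C2-C6, 2.20 Å, are about the same, and C8-C4 at the transition state of the 3-chlorophenyl member, 2.13 Å, is shorter than C2-C6, 2.25 Å.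

How far have the two new bonds come? For this question, the bond orders are of Wiberg's kind, in the IAO basis, at B3LYP-D3(BJ)/def2-SVP. The mean share of their change in bond order that the two forming bonds have made at the transition state of the cyclopropyl member, 40%, and that at the transition state of the 3-chlorophenyl member, 41%, are about the same. C8-C4 and C2-C6 are about equally far along at the transition state of the cyclopropyl member.

How evenly do the two bonds change? The synchronicity at the transition state of the cyclopropyl member, 0.99, is larger than that at the transition state of the 3-chlorophenyl member, 0.91.

Where does each saddle point sit along its path? The transition state of the cyclopropyl member is early, and the transition state of the 3-chlorophenyl member is central.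

Where does each member end up? The reaction energy in electronic energy between the separate, relaxed molecules of the two sides at ωB97M-V/def2-TZVP//B3LYP-D3(BJ)/def2-SVP in the gas phase for the cyclopropyl member, -30.5 kcal/mol, is lower than that for the 3-chlorophenyl member, -29.0 kcal/mol.

One further pair of barriers belongs on the board. The barrier in electronic energy above the separated molecules at B3LYP-D3(BJ)/def2-SVP in the gas phase for the 3-chlorophenyl member, 15.1 kcal/mol, is lower than that for the cyclopropyl member, 17.6 kcal/mol.

Does the barrier go along with a bond length at the transition state here?

In this pair the lower barrier in electronic energy above the separated molecules at ωB97M-V/def2-TZVP//B3LYP-D3(BJ)/def2-SVP in the gas phase goes with the shorter C8-C4 distance at the transition state.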